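A forecaster had the drawn structures of this step in front of it and the bonds that change, and it had no number from the calculation: no energy, no length, no charge. The step as drawn is `CC(C)(C)O[C:1](=[CH2:3])[CH2:2][Se@@:5](C)=[O:7]>>CC(C)(C)O[C:1]([CH2:3][O:7][Se:5]C)=[CH2:2]`. The step drawn here, read from left to right, is a [2,3]-sigmatropic rearrangement of an allylic sulfoxide or selenoxide (the Mislow-Evans type). In the reactant, Se5 carries O7 and a methyl group and is bonded to C2. C2 is bonded to C1, which bears the tert-butoxy group and is double-bonded to the terminal carbon C3. On going to the product, C3-O7 forms and C2-Se5 breaks. C1-C2 rises to a double bond, C3-C1 drops to a single bond, and Se5-O7 drops to a single bond. The reacting atoms C2, C1, C3, O7 and Se5 form a ring of five atoms at the transition state.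

The forecaster expected this step to run fast at or below room temperature, and it reasoned that the tert-butoxy group on C1 should lower the barrier somewhat. The forecaster reasoned that the step should be clearly exergonic. It concluded that an exergonic step and a long, soft carbon-selenium bond should give an early transition state, closer to the reactant than to the product. It expected C2-Se5 to be moderately stretched at that point, and it expected C3-O7 to stay long, well above its final carbon-oxygen distance.

The calculation locates a saddle point with a single imaginary frequency of 275i cm-1, and the path has a single stage. The optimised structure has C3-O7 measuring 2.16 Å at the transition state, and the forecast of 2.05 Å for C3-O7 was 0.11 Å too short, which counts as a hit. The new bond ends with C3-O7 measuring 1.43 Å at the product end of the path. The bond to selenium starts from C2-Se5 measuring 2.05 Å at the reactant end of the path, and the saddle point has C2-Se5 measuring 2.56 Å at the transition state. The forecast of 2.35 Å for C2-Se5 was 0.21 Å too short.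

How far have the bonds come at this point? Here by bond order is meant the Wiberg bond order in the IAO basis, by charge the IAO charge, at B3LYP-D3(BJ)/def2-SVP. The two bonds in play show a C3-O7 bond order of 0.31 at the transition state and a C2-Se5 bond order of 0.38. Along the carbon chain the structure has a C1-C2 bond order of 1.38 and a C3-C1 bond order of 1.46, and the link between selenium and oxygen stands at an Se5-O7 bond order of 1.16. The selenium atom carries a charge of 1.07 e on Se5 at the reactant end of the path and a charge of 0.73 e on Se5 at the transition state. Its oxygen partner carries a charge of -0.86 e on O7 at the reactant end of the path and a charge of -0.72 e on O7 at the transition state. In terms of progress, C3-O7 has covered 31% of the way to its product bond order, and C2-Se5 has covered 51% of the way to its product bond order. C2-Se5 is further along than C3-O7 at the transition state. On average the two forming and breaking bonds stand at 41% of their change in bond order at the transition state, with a synchronicity of 0.76 at the transition state. In the motion across the saddle point, C3-O7 makes up 76% of the stretching of the two forming and breaking bonds in the imaginary mode, and C2-Se5 makes up 24% of the stretching of the two forming and breaking bonds in the imaginary mode. The blind forecast that the transition state would be early does not hold: this is a central transition state.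

The energies remain. For these, unless something else is named, an energy here is a free energy (low modes after Grimme, 1 M) at ωB97M-V/def2-TZVP on geometries from B3LYP-D3(BJ)/def2-SVP in the gas phase, and a barrier is counted from the reactant at its lowest located minimum. The step as a whole comes with a reaction energy in free energy (low modes after Grimme, 1 M) between the separate, relaxed molecules of the two sides at ωB97M-V/def2-TZVP//B3LYP-D3(BJ)/def2-SVP in the gas phase that comes to -12.0 kcal/mol. The height of the saddle point is the last question, and across the functionals of the calculation, with the saddle point and the minima on both sides kept as optimised at B3LYP-D3(BJ)/def2-SVP, the barrier in free energy (low modes after Grimme, 1 M) above the reactant at its lowest located minimum in the gas phase comes to 13.4 kcal/mol at B3LYP-D3(BJ)/def2-SVP, 13.5 kcal/mol at B3LYP-D3(BJ)/6-31G(d), 23.1 kcal/mol at M06-2X/def2-TZVP, 20.4 kcal/mol at PBE0-D3(BJ)/def2-TZVP and 23.7 kcal/mol at ωB97M-V/def2-TZVP. The blind forecast of 13.0 kcal/mol for the barrier in free energy (low modes after Grimme, 1 M) above the reactant at its lowest located minimum at ωB97M-V/def2-TZVP//B3LYP-D3(BJ)/def2-SVP in the gas phase was 10.7 kcal/mol too low.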